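`[F:4][c:10]1ccc[cH:6][c:7]1-[c:3]1[c:8](n(CCCCN2CCC(c3c4cc(ccc4[nH]c3)F)=CC2)c(=O)n2ccc[cH:9][c:1]21)=[O:5]`

The fluorinated benzene ring is what moves. It turns about C7-C3, the bond that ties it to the fused bicyclic dione. Here is the drawing: `[F:4][c:10]1ccc[cH:6][c:7]1-[c:3]1[c:8](n(CCCCN2CCC(c3c4cc(ccc4[nH]c3)F)=CC2)c(=O)n2ccc[cH:9][c:1]21)=[O:5]` No bond forms or breaks: this is a biaryl-type turn through the plane. I name the neighbours. Around C7-C3, C1 belongs to a fused ring, C8 bears a carbonyl oxygen, C10 bears a fluorine and C6 bears a hydrogen. Then I pair them up. In the flat form C10 lines up with C8, and C6 with C1. I also see a butyl chain on the nitrogen between the carbonyls, and it runs out to a nitrogen ring that carries a fluoroindole. That end sits far from C7-C3. I leave it aside for now.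

The forecaster saw the aryl ring pressed into a tight site between the carbonyl carbon C8 and the fused carbon C1, whose neighbour carries H9. It reasoned that conjugation between the rings was weak, the dione ring being electron-poor and only partly aromatic, and that the outset had to be strongly twisted, with the fluorine tilted away from O5 toward the side of H9. In the flat form it saw the worst pairing, the fluorine on C10 pressed at O5, two negatively polarised atoms adding electrostatic repulsion to steric contact, while H6 collided with H9 on the other edge. It supposed the molecule eased this by opening the angles at C3 and C7, bending the exocyclic bond and puckering the rings a little. It set the butyl chain and the indole end aside as too remote to matter. Overall it judged the barrier moderately high, and well above that of the opposite flat form.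

Now I turn to the calculation. OrbMol v2 (a neural network potential) produced both geometries and energies. I begin with the shape of the path. How far does the ring turn on its way over? The twist of one ring against the other reads 4° at the top, against about 70° at the outset and about 70° at the finish. On the twist at the start the forecaster gave 60°, which is about 10° too narrow. Next I go to the two edges. How near do the fluorine and the carbonyl oxygen come? Where C10 passes C8, F4···O5 closes to 2.45 Å at the top. What of the opposite side? On the edge where C6 faces C1, the closest contact at the top is H6···H9 at 1.90 Å. Does the bond itself give way? At the outset C7-C3 is 1.48 Å, at the top 1.49 Å, at the finish 1.48 Å. Does the angle at C3 open? The angle C7-C3-C1 runs from 122° at the outset to 124° at the top and to 122° at the finish. I read one torsion too. At the top the torsion C10-C7-C3-C1 comes to -178°. Now I take the energies. Energies are gas-phase electronic energy, measured from the starting minimum, if nothing else is said. The passage costs a barrier of 22.8 kcal/mol in electronic energy. The path was traced from one initial conformer. Thermal terms give a barrier of 24.1 kcal/mol in free energy at 298 K, low modes after Grimme. I compare the two ends. End minus start comes to 0.1 kcal/mol in electronic energy, and the two count as level. In free energy at 298 K the end lies at 0.1 kcal/mol against the start. I put the forecast beside all this. The forecast of 15.0 kcal/mol for the barrier in electronic energy was 7.8 kcal/mol too low. Then I recall what stands behind these numbers. The potential approximates ωB97M-V with def2-TZVPD. One limit stays on my page. Only this passage was computed, not the one that brings C10 past C1.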